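Let us put the two molecules on the board, `COC(=O)[CH:5]=[N+:8]=[N-:3]` and `CC(C)(C)C[C:9]#[CH:2]`, and start with what sits where. C5 of the diazo compound carries one hydrogen and the ester group, whose carbonyl carbon is bonded straight to C5. N8 in the middle has the formal positive charge and bears one neighbour on each side, and N3 at the end has the formal negative charge and bears nothing else. On the alkyne, C2 carries a hydrogen. C9 carries the neopentyl group, a methylene joined to a carbon with three methyl groups.

We have two ways to lay the alkyne across the ends of the diazo unit. Drawn one way, `COC(=O)[CH:5]=[N+:8]=[N-:3].CC(C)(C)C[C:9]#[CH:2]>>COC(=O)[C@H:5]1[N:8]=[N:3][CH:2]=[C:9]1CC(C)(C)C`, C5-C9 and N3-C2 form, and this path goes by the name substituted carbon at carbon. Drawn the other way, `COC(=O)[CH:5]=[N+:8]=[N-:3].CC(C)(C)C[C:9]#[CH:2]>>COC(=O)[C@H:5]1[N:8]=[N:3][C:9](CC(C)(C)C)=[CH:2]1`, C5-C2 and N3-C9 form, and this path goes by the name substituted carbon at nitrogen. Each way two bonds form, C5-N8 drops to a single bond, C2-C9 drops from a triple to a double bond, and a ring of five atoms closes. The neopentyl group ends up on the ring carbon bonded to C5 in the one product and on the ring carbon bonded to N3 in the other.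

What would one say with only these drawings in hand? The forecaster reasoned that the ester group would pull electron density out of the diazo unit and that the neopentyl group would release a little into the alkyne. The forecaster thought that the filled orbital of the alkyne would meet the empty orbital of the diazo unit. It expected the large coefficients to sit on C2 and C5, and it reasoned that these two carbons should pair. The forecaster argued that the neopentyl group on C9 would have open space beside the bare N3, and that C9 arriving at C5 would press that group into the ester group. The forecaster expected that the substituted carbon at nitrogen path would have the lower barrier.

The level is ωB97M-V/def2-TZVP//B3LYP-D3(BJ)/def2-SVP in the gas phase, the energies are given in electronic energy and a barrier is counted from the separated molecules, unless something else is named. On the height of the two barriers, the blind forecast that the substituted carbon at nitrogen path would have the lower barrier does not hold: the barrier in electronic energy above the separated molecules at ωB97M-V/def2-TZVP//B3LYP-D3(BJ)/def2-SVP in the gas phase on the substituted carbon at nitrogen path, 19.5 kcal/mol, and that on the substituted carbon at carbon path, 19.8 kcal/mol, are about the same.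

Now to the saddle points themselves. Both are s-trans at the carbonyl group on C5, and in both the reacting atoms form a ring of five atoms. We begin with the pair C5-C9 and N3-C2, where the optimised structure has 2.27 Å for C5-C9 and 2.18 Å for N3-C2 at the transition state of the substituted carbon at carbon path. To speak of progress along those bonds we need a measure, and by bond order is meant the Wiberg bond order in the IAO basis, at B3LYP-D3(BJ)/def2-SVP. C5-C9 stands at 30% of its change in bond order at the transition state of the substituted carbon at carbon path, and N3-C2 stands at 29% of its change in bond order. C5-C9 and N3-C2 are about equally far along at the transition state of the substituted carbon at carbon path.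

Now the other pair, C5-C2 and N3-C9, where the calculation has 2.19 Å for C5-C2 and 2.29 Å for N3-C9 at the transition state of the substituted carbon at nitrogen path. C5-C2 stands at 32% of its change in bond order, and N3-C9 stands at 25% of its change in bond order.

Where do the two saddle points stand on their paths? The transition state is early in both paths.

And the gap between the two barriers? The barrier in electronic energy above the separated molecules at ωB97M-V/def2-TZVP//B3LYP-D3(BJ)/def2-SVP in the gas phase of the substituted carbon at carbon path and that of the substituted carbon at nitrogen path lie 0.3 kcal/mol apart, which counts as about the same. The substituted carbon at nitrogen path and the substituted carbon at carbon path lie too close to name a winner.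

The products are still on the board. For `COC(=O)[C@H]1N=NC=C1CC(C)(C)C` the calculation puts down a reaction energy on the substituted carbon at carbon path of -47.1 kcal/mol in electronic energy between the separate, relaxed molecules of the two sides at ωB97M-V/def2-TZVP//B3LYP-D3(BJ)/def2-SVP in the gas phase. For `COC(=O)[C@@H]1C=C(CC(C)(C)C)N=N1` we read a reaction energy on the substituted carbon at nitrogen path of -48.1 kcal/mol in electronic energy between the separate, relaxed molecules of the two sides at ωB97M-V/def2-TZVP//B3LYP-D3(BJ)/def2-SVP in the gas phase.

We put a second pair of barriers on the board, and the barrier in electronic energy above the separated molecules at B3LYP-D3(BJ)/def2-SVP in the gas phase on the substituted carbon at nitrogen path, 15.8 kcal/mol, and that on the substituted carbon at carbon path, 14.9 kcal/mol, are about the same.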